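Question: for the addition of `N#CC[N:2]=[N+:4]=[N-:8]` to `[CH2:5]=[C:1](C)CO`, follow the changing bonds along the computed path and state where the transition state lies and how high it is.

The reacting atoms form a ring of five: C1, N2, N4, N8 and C5. N2, N4 and N8 are the three nitrogen atoms of the azide, drawn as `N#CC[N:2]=[N+:4]=[N-:8]`. N2 carries the cyanomethyl group, N4 bears the formal positive charge and the terminal N8 the formal negative charge. C1 and C5 are the two carbon atoms of the double bond in `C[C:1](CO)=[CH2:5]`. C1 carries a methyl group and a hydroxymethyl group, while C5 is the methylene end. The product is `C[C@:1]1(CO)[N:2](CC#N)[N:4]=[N:8][CH2:5]1`, a five-membered ring made of these same atoms.

Reading the drawn structures gives the list of changes. N2-C1 forms, and it links the substituted nitrogen to the substituted carbon. N8-C5 forms, and it links the terminal nitrogen to the methylene end. C1-C5 drops to a single bond. N2-N4 drops to a single bond as well. Between N4 and N8 a double bond stands in the drawings on either side of the arrow. In the product neither N4 nor N8 bears a formal charge.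

Three things are open. How many stages does the path have? Where on it does the transition state lie? How high is the barrier?

Two conventions come in front of the numbers. In what follows, the bond orders are of Wiberg's kind, in the IAO basis and the charges are IAO charges. For the energies, barriers are counted from the complex of the two partners; unless something else is named they are given in electronic energy, in the gas phase, at B3LYP-D3(BJ)/def2-SVP.

On the number of stages, the path has a single stage.

The walk begins at the reactant end of the stretch, and the things to look at there are the two gaps that are to close, one between N2 and C1 and one between N8 and C5. In the calculation, at 2% of the stretch of the path in which the bonds change the electronic energy at B3LYP-D3(BJ)/def2-SVP in the gas phase is 11.2 kcal/mol above the complex of the two partners, with N2-C1 at 2.54 Å (bond order 0.05), N8-C5 at 2.62 Å (0.06).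

The next place to look is the top of the profile, again with the eye on the same two distances and their bond orders. Where is that top? The path search shows that the transition state lies at 41% of the stretch of the path in which the bonds change. Right there, at 41% of the stretch of the path in which the bonds change the electronic energy at B3LYP-D3(BJ)/def2-SVP in the gas phase is 18.6 kcal/mol above the complex of the two partners, with N2-C1 at 2.21 Å (bond order 0.26), N8-C5 at 2.15 Å (0.36). As to its character, judged by how far the bond changes have come, the transition state is early.

How do the two new bonds run through their change? For the one at the substituted carbon, N2-C1 reaches half of its change at 60% of the stretch of the path in which the bonds change. For the one at the methylene end, N8-C5 reaches half of its change at 51% of that stretch.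

That leaves the height. The optimised saddle point corresponds to an 18.6 kcal/mol barrier in electronic energy above the complex of the two partners at B3LYP-D3(BJ)/def2-SVP in the gas phase. A single-point energy on the same geometries gives a 23.4 kcal/mol barrier in electronic energy above the complex of the two partners at ωB97M-V/def2-TZVP//B3LYP-D3(BJ)/def2-SVP in the gas phase.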